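Here is today's step on the board: `[CH2:8]=[N+:3]=[N-:7].CC(=O)O[C:4]1=[CH:6]CCC1>>CC(=O)O[C@@:4]12CCC[C@@H:6]1[N:7]=[N:3][CH2:8]2`. Start with what you can read straight off the drawing: what sits on or next to the reacting atoms? Take the alkene partner, `CC(=O)O[C:4]1=[CH:6]CCC1`. C4 bears an acetoxy group through its ester oxygen and carries no hydrogen. C6, at the other end of the double bond, carries one hydrogen. The double bond C4-C6 lies in a ring of five carbon atoms, and each of its two carbons has a ring methylene as its neighbour. And the other partner, `[CH2:8]=[N+:3]=[N-:7]`? C8 carries two hydrogens, N3 in the middle carries the formal positive charge, and N7 at the end carries the formal negative charge.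

The step drawn here, read from left to right, is a 1,3-dipolar cycloaddition of a diazo compound to an alkene.

Now, which bonds change? Two bonds form: C8-C4 is a new bond, and N7-C6 is a new bond. Read that against the groups you have just listed. The methylene carbon of the diazo compound joins the carbon that bears the acetoxy group, and the terminal nitrogen joins the carbon that bears the hydrogen. C4-C6 drops to a single bond, and C8-N3 drops to a single bond. N3-N7 is drawn as a double bond on both sides of the arrow. The formal charges on N3 and N7 are gone from the drawing of the product.

What does that leave you with? The product is `CC(=O)O[C@@:4]12CCC[C@@H:6]1[N:7]=[N:3][CH2:8]2`. A second ring of five atoms now runs through C4, C8, N3, N7 and C6, and it shares C4-C6 with the carbocycle. C4 now has four neighbours, none of them hydrogen: the acetoxy oxygen, C6, C8 and a ring methylene. C6 keeps its hydrogen and has N7 as a new neighbour. The acetyl part of the acetoxy group stays as drawn on both sides. Both carbons at the ring fusion are drawn as stereocentres.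

Between these two ends lies the saddle point, where the reacting atoms form a ring of five atoms: C4, C6, N7, N3 and C8.

Counted from the complex of the two partners, the energies are electronic, at B3LYP-D3(BJ)/def2-SVP in the gas phase; how far a bond has come is measured by the share made of its change in Wiberg bond order from end to end of the path. 19.9 kcal/mol is the barrier, -29.2 kcal/mol the reaction energy. The saddle point has C8-C4 at 2.26 Å (bond order 0.33) and N7-C6 at 2.30 Å (bond order 0.29). On the mean the two forming bonds have come 32% of their way at the saddle point; the 657 steps of its class computed alike show a median of 34%, eight of ten between 27% and 39%: this step lies inside that span. Cut in two at their median reaction energy, -23.3 kcal/mol, these steps part so: the more downhill half has its saddle points at a median of 32%, the other half at 37%: in this class the bonds have come less far at the saddle points of the more downhill steps; this step is of the more downhill half. Beside two other classes computed alike, from the most downhill on, each with its median reaction energy and the median of how far the bonds have come at its saddle points: a diimide reduction of an alkyne, 67 steps: -89.5 kcal/mol, 15%; this step's class, 657 steps: -23.3 kcal/mol, 34%; a [2+2] cycloreversion of a beta-lactam to an alkene and an isocyanate, 34 steps: +13.8 kcal/mol, 66%. Eight of ten or more of the steps of this step's class keep within 7 points of its median; allow for as much on a next step of the class; less far the more downhill that next step is. For steps of this kind the more reliable ωB97M-V/def2-TZVP puts the reaction energy about 8 kcal/mol lower than B3LYP-D3(BJ)/def2-SVP does, which would make it about -37 kcal/mol for this step. At ωB97M-V/def2-TZVP the median reaction energy for this step's class would be about -31 kcal/mol in place of -23.3 kcal/mol.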